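What can be trusted before any energy appears? Only the drawing: `Fc1c(F)c(F)c([C@@H:3]2[CH:5]=[CH:9][S:6]2)c(F)c1F>>Fc1c(F)c(F)c(/[CH:3]=[CH:5]/[CH:9]=[S:6])c(F)c1F`. The reactant holds a four-membered ring with one sulfur atom in it. C3 carries the pentafluorophenyl group and a hydrogen, and it is bonded to both S6 and C5. C5 and C9 share the double bond of the ring, and C9 is bonded to S6. The aryl group stands directly on one end of the bond that has to go. Comparing the two sides, S6-C3 breaks. S6-C9 rises to a double bond, C5-C3 rises to a double bond, and C9-C5 drops to a single bond. As drawn, from left to right, this step is a four-electron ring opening of a 2H-thiete.

That much the drawing settles. What it leaves open comes as questions. How high is the barrier to this opening? From which point on the energy surface is that height counted? And how far does the figure depend on the method used for the energy?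

A height needs its terms fixed first: the level is ωB97M-V/def2-TZVP//B3LYP-D3(BJ)/def2-SVP in the gas phase, the energies are given in electronic energy and a barrier is counted from the reactant at its lowest located minimum, unless something else is named. With those terms in place, the calculation finds a 23.5 kcal/mol barrier above the reactant at its lowest located minimum, in electronic energy at ωB97M-V/def2-TZVP//B3LYP-D3(BJ)/def2-SVP in the gas phase. A sceptic asks at once what that figure is counted from. The path itself shows a 23.5 kcal/mol barrier above the minimum at the reactant end of the path, in electronic energy at ωB97M-V/def2-TZVP//B3LYP-D3(BJ)/def2-SVP in the gas phase.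

Next comes the level. What happens to the figure when the structures stay put and only the method for the energy changes? Level after level on the same structures (the saddle point and the minima on both sides, from B3LYP-D3(BJ)/def2-SVP), the barrier in electronic energy above the reactant at its lowest located minimum in the gas phase reads 15.9 kcal/mol at B3LYP-D3(BJ)/def2-SVP, 14.9 kcal/mol at B3LYP-D3(BJ)/6-31G(d), 21.9 kcal/mol at M06-2X/6-31G(d) and 23.5 kcal/mol at ωB97M-V/def2-TZVP. A shift needs a reference, and here it is the level of the geometry itself. Which way does each of the other levels move the barrier? With B3LYP-D3(BJ)/def2-SVP as the reference, B3LYP-D3(BJ)/6-31G(d)//B3LYP-D3(BJ)/def2-SVP moves the barrier, counted from the reactant at its lowest located minimum, by no more than 1.0 kcal/mol, in electronic energy in the gas phase: the two values count as about the same. The next comparison uses the same reference. With B3LYP-D3(BJ)/def2-SVP as the reference, M06-2X/6-31G(d)//B3LYP-D3(BJ)/def2-SVP gives a barrier, counted from the reactant at its lowest located minimum, that is 6.0 kcal/mol higher, in electronic energy in the gas phase.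

Where does the step lead? In the product the ring is gone, and the chain runs from C3 through C5 and C9 to S6 at its end. The step has a reaction energy that comes to -12.8 kcal/mol between the minima at the two ends of the path, in electronic energy at B3LYP-D3(BJ)/def2-SVP in the gas phase. The step shows a reaction energy that comes to -4.6 kcal/mol between the minima at the two ends of the path, in electronic energy at ωB97M-V/def2-TZVP//B3LYP-D3(BJ)/def2-SVP in the gas phase.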